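Question: follow the reaction `CC[S-:7].C[S+:5](C)[CH2:4]C1CC1>>CC[S:7][CH2:4]C1CC1.C[S:5]C` along its path, and give the position of its transition state and the height of its barrier.

S7 is the anionic end of the first reactant: it bears a formal negative charge and one ethyl group. S5 bears a formal positive charge and three carbon groups, namely two methyl groups and the methylene carbon C4. C4 is bonded to S5, to two hydrogens and to a ring carbon. The ring holds three carbon atoms. The ring atoms carry no labels, and they appear unchanged on both sides of the reaction. The ethyl group on S7 and the two methyl groups on S5 also appear unchanged. On the right of the arrow, S7 is bonded to C4 in `CC[S:7][CH2:4]C1CC1`, and S5 keeps its two methyl groups in `C[S:5]C`. Both products are drawn neutral. S7-C4 forms, and C4-S5 breaks. C4 is the one carbon atom that changes its partner: S5 on the left of the arrow, S7 on the right. The labels mark S7, C4 and S5 as the reacting atoms. These three atoms carry the change, and the answer stays with them along the path.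

As drawn, from left to right, this step is a bimolecular nucleophilic substitution at an onium salt by an anion.

Along the path the bonds change in one stage.

For the energies, barriers are counted from the complex of the two partners; unless something else is named they are given in electronic energy, in a conductor-like polarizable continuum model of acetonitrile, at B3LYP-D3(BJ)/ma-def2-SVP (with p functions on hydrogen); the geometries were optimised in that medium too. As for the bonds, by bond order is meant the Wiberg bond order in the IAO basis.

The bonds to watch along the path are S7-C4 and C4-S5. 1% into the stretch of the path in which the bonds change, the electronic energy at B3LYP-D3(BJ)/ma-def2-SVP (with p functions on hydrogen) in a conductor-like polarizable continuum model of acetonitrile stands at 7.9 kcal/mol above the complex of the two partners; S7-C4 is 3.11 Å long (bond order 0.05), C4-S5 is 1.93 Å long (0.87).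

Where does the transition state lie? The transition state lies at 37% of the stretch of the path in which the bonds change.

Is this transition state early or late? Early or late is judged here by the bond orders: on average the two forming and breaking bonds have come 39% of their way at the transition state (early under 40%, late over 60%), which makes it early; the place on the way, in per cent of the stretch, is a second measure.

How high is the barrier? The calculation gives a 15.2 kcal/mol barrier at B3LYP-D3(BJ)/ma-def2-SVP (with p functions on hydrogen) in a conductor-like polarizable continuum model of acetonitrile, in electronic energy, above the complex of the two partners. Beside it stands a 21.5 kcal/mol barrier at ωB97M-V/def2-TZVP//B3LYP-D3(BJ)/ma-def2-SVP (with p functions on hydrogen) in a conductor-like polarizable continuum model of acetonitrile, in electronic energy, above the complex of the two partners.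

Then the atoms to look at are S7, C4 and S5 once more. 98% into the stretch of the path in which the bonds change, the electronic energy at B3LYP-D3(BJ)/ma-def2-SVP (with p functions on hydrogen) in a conductor-like polarizable continuum model of acetonitrile stands at 9.9 kcal/mol below the complex of the two partners; S7-C4 is 2.07 Å long (bond order 0.90), C4-S5 is 2.97 Å long (0.03).

The path goes on beyond the point at 98% of that stretch: the energy there is still 14.6 kcal/mol above the minimum at the product end of the path. The step has a reaction energy of -24.5 kcal/mol at B3LYP-D3(BJ)/ma-def2-SVP (with p functions on hydrogen) in a conductor-like polarizable continuum model of acetonitrile, in electronic energy, between the minima at the two ends of the path.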